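`[H]/[O+]=[C-:4]/[CH:7]1C(=O)C[O:3]1`

Let us take this one from the drawing, and begin with the bonds. C4-O3 forms. C7-O3 breaks. Everything else you need hangs on those two lines, so look at where the atoms sit.

The reactant is `[H]/[O+]=[C-:4]/[CH:7]1C(=O)C[O:3]1`. You see a ring of four atoms: the oxygen O3, the carbon C7, a carbonyl carbon and a methylene group. Outside that ring, attached to C7, stands C4, drawn with a negative formal charge and doubly bonded to a protonated oxygen that carries the positive one. The product is `O=C1C[O:3][C:4](O)=[CH:7]1`. Count again and you find a ring of five atoms, with C4 now a ring member between O3 and C7, bearing a hydroxyl group. So O3 leaves C7 and lands on the neighbouring carbon, C4, and the ring takes in one atom. In the drawings C4-C7 rises to a double bond, and the bond from C4 to the protonated oxygen drops to a single bond.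

Which atoms are involved at the saddle point? O3, C7 and C4, and nothing else: the reacting atoms form a ring of three atoms there.

That leaves you with questions the drawing cannot settle. Where on the path does the transition state lie? How far has each of the two oxygen bonds come when you get there? Is there one stage or are there several? And how high is the climb?

Two conventions, then we walk. For the bonds, the bond orders are of Wiberg's kind, in the IAO basis. For the energies, energies are given in electronic energy at B3LYP-D3(BJ)/def2-SVP in the gas phase, unless something else is named, and a barrier is counted from the minimum at the reactant end of the path.

Stand at the reactant end and look at the two distances from O3, one to the carbon it holds and one to the carbon it is heading for: at 1% of the stretch of the path in which the bonds change the electronic energy at B3LYP-D3(BJ)/def2-SVP in the gas phase is 6.9 kcal/mol above the minimum at the reactant end of the path, with C4-O3 at 2.24 Å (bond order 0.12), C7-O3 at 1.46 Å (0.91).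

Now to the top. Where is it? In the calculation, the transition state comes at 48% of the stretch of the path in which the bonds change. Keep your eye on the same two distances there: at 48% of the stretch of the path in which the bonds change the electronic energy at B3LYP-D3(BJ)/def2-SVP in the gas phase is 30.0 kcal/mol above the minimum at the reactant end of the path, with C4-O3 at 1.87 Å (bond order 0.48), C7-O3 at 1.85 Å (0.55). How do the two bonds compare at this place? The computed bond orders say that at the transition state, C7-O3 and C4-O3 are about equally far along. Each bond also has its own midpoint: C7-O3 reaches half of its change at 50% of the stretch of the path in which the bonds change, and C4-O3 reaches half of its change at 53% of that stretch. As for the position of the saddle point, judged by how far the bond changes have come, the transition state is central. And the stages? Here the path has a single stage.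

How high, then? The path's own level gives a barrier of 30.0 kcal/mol in electronic energy above the minimum at the reactant end of the path at B3LYP-D3(BJ)/def2-SVP in the gas phase. A single-point energy on the same geometries gives a barrier of 32.1 kcal/mol in electronic energy above the minimum at the reactant end of the path at ωB97M-V/def2-TZVP//B3LYP-D3(BJ)/def2-SVP in the gas phase.

Go on to the product end and look one more time at O3 and its two carbons: at 98% of the stretch of the path in which the bonds change the electronic energy at B3LYP-D3(BJ)/def2-SVP in the gas phase is 53.9 kcal/mol below the minimum at the reactant end of the path, with C4-O3 at 1.49 Å (bond order 0.95), C7-O3 at 2.24 Å (0.07).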